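The question is how high the barrier of the step `CC(=O)N/[C:5](=[CH:4]\CCC[CH:8]=[CH2:1])[CH:9]=[CH2:2]>>CC(=O)N[C:5]1=[CH:9][CH2:2][CH2:1][C@@H:8]2CCC[C@H:4]21` lies and what its transition state looks like.

The forecaster could see the two structures, the bonds that change, the level, the medium and what was asked; it could see no number of the calculation. The step drawn here, read from left to right, is an intramolecular Diels-Alder reaction.

The structures can be read directly. In the reactant, C5 carries the acetamido group through its nitrogen. C5 is double-bonded to C4 and single-bonded to C9, and C9 is double-bonded to the terminal carbon C2. These atoms make up the four-carbon diene C2, C9, C5, C4. C4 also bears a chain of three methylene groups that ends at C8, and C8 is double-bonded to the terminal carbon C1. Two bonds form, C4-C8 and C2-C1. In the product as drawn, C5-C9 rises to a double bond. C4-C5 drops to a single bond, C9-C2 drops to a single bond and C8-C1 drops to a single bond. The product is a fused pair of rings, one five-membered and one six-membered, and the six-membered ring carries the acetamido group.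

The forecaster reasoned from these structures alone. It reasoned that the alkene carried no activating group and that no strong polarization would lower the barrier. It concluded that the electronic cost would stay in place, and it guessed a figure for the barrier on those grounds. The forecaster then turned to the two forming bonds. It thought that the nitrogen on C5 would make C4 the more nucleophilic end of the diene. It also thought that the tether would tie C4 to the substituted carbon C8, and it judged that these two influences would point in different directions. The tether bond C4-C8 was expected to be the more advanced one, because the short three-carbon link should pull those atoms together first. The outer bond C2-C1 was expected to stay longer. Both forming bonds should stand roughly midway between van der Waals contact and full bonds, so the forecaster pictured a central transition state.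

The calculation locates a trans saddle point with a single imaginary frequency of 480i cm-1. The level is ωB97M-V/def2-TZVP//B3LYP-D3(BJ)/def2-SVP in the gas phase and the energies are given in electronic energy, unless something else is named; a barrier is counted from the minimum at the reactant end of the path. The climb to this saddle point comes out as a barrier in electronic energy above the minimum at the reactant end of the path at ωB97M-V/def2-TZVP//B3LYP-D3(BJ)/def2-SVP in the gas phase that comes to 26.5 kcal/mol. The blind forecast of 25.5 kcal/mol for the barrier in electronic energy above the minimum at the reactant end of the path at ωB97M-V/def2-TZVP//B3LYP-D3(BJ)/def2-SVP in the gas phase lies 1.0 kcal/mol under the calculated value and counts as a hit. For the step as a whole, the computed result is a reaction energy of -38.2 kcal/mol in electronic energy between the minima at the two ends of the path at ωB97M-V/def2-TZVP//B3LYP-D3(BJ)/def2-SVP in the gas phase.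

Next come the forming bonds, one at a time. The optimised structure has a C4-C8 distance of 2.22 Å at the transition state. The forecast of 2.18 Å for C4-C8 is 0.04 Å shorter than the calculated value and counts as a hit. The outer bond stands at a C2-C1 distance of 2.28 Å. The forecast of 2.38 Å for C2-C1 is 0.10 Å longer than the calculated value and counts as a hit. C2-C1 at the transition state, 2.28 Å, is longer than C4-C8, 2.22 Å. In the product the new bonds end up with a C4-C8 distance of 1.53 Å at the product end of the path and a C2-C1 distance of 1.54 Å.

Lengths are one measure and electron sharing is another. Bond orders are Wiberg bond orders in the IAO basis and charges are IAO charges, at B3LYP-D3(BJ)/def2-SVP. The bond order of C4-C8 at the transition state, 0.34, and that of C2-C1, 0.36, are about the same. Within the diene, the saddle point shows C5-C9 with a bond order of 1.32 at the transition state and C4-C5 with a bond order of 1.43. For the two bonds to the terminal carbons it shows C9-C2 with a bond order of 1.54 and C8-C1 with a bond order of 1.54.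

The motion across the saddle point comes next. C4-C8 makes up 42% of the stretching of the two forming bonds in the imaginary mode, and C2-C1 makes up 58% of the stretching of the two forming bonds in the imaginary mode. Along the path the bonds change in one stage, and along the path C2-C1 and C4-C8 change together.

How far have the bonds come at the saddle point? The two forming bonds have made 35% of their change in bond order on average at the transition state. At the transition state, C2-C1 and C4-C8 are about equally far along. The blind forecast that the transition state would be central does not hold: this is an early transition state.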